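The hydrogen member: `[CH:1]#[N+:3][O-:8].CC/[CH:9]=[CH:4]/C=O>>CC[C@@H:9]1[CH:1]=[N:3][O:8][C@H:4]1C=O`. The vinyl member: `C=C[C:1]#[N+:3][O-:8].CC/[CH:9]=[CH:4]/C=O>>C=C[C:1]1=[N:3][O:8][C@H:4](C=O)[C@H:9]1CC`. Taken from left to right as drawn, the one reaction is a 1,3-dipolar cycloaddition of a nitrile oxide to an alkene and so is the other.

Both members start from the same aldehyde, `CC/[CH:9]=[CH:4]/C=O`, with an ethyl group on C9, a formyl group on C4 and the C9-C4 double bond between them. Its partner on the left-hand side is a three-atom unit: C1 is triple-bonded to N3, N3 carries a positive charge and O8 a negative one. That partner is `[CH:1]#[N+:3][O-:8]` in the hydrogen member and `C=C[C:1]#[N+:3][O-:8]` in the vinyl member. On the right-hand side of each reaction stands a single molecule with a five-membered ring made of C1, N3, O8, C4 and C9: `CC[C@@H:9]1[CH:1]=[N:3][O:8][C@H:4]1C=O` for the hydrogen member, `C=C[C:1]1=[N:3][O:8][C@H:4](C=O)[C@H:9]1CC` for the vinyl member. Two bonds are new there, C1-C9 and O8-C4. C9-C4 drops to a single bond and C1-N3 drops to a double bond. The two formal charges are gone, and the drawing shows no bond lost outright. The one change from member to member is the group on C1: a hydrogen atom in the hydrogen member, a vinyl group in the vinyl member. On the left-hand side that group stands directly on C1, an atom whose bonds change. On the right-hand side it stands on the same atom, now a ring carbon between N3 and C9.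

Right-hand side less left-hand side, taken between the separate, relaxed molecules of the two sides: that is either member's reaction energy; the four reaction energies are electronic energies, computed for the gas phase; structures are not part of the comparison: reactants and products are those optimised at B3LYP-D3(BJ)/def2-SVP for both levels; lower means more negative or less positive, and a lower member is named only where the two differ by more than 1.0 kcal/mol. For the reaction energy at B3LYP-D3(BJ)/def2-SVP the calculation returns -36.8 kcal/mol for the hydrogen member and -38.1 kcal/mol for the vinyl member; the difference comes to 1.3 kcal/mol, and the lower value belongs to the vinyl member. At B3LYP-D3(BJ)/def2-TZVP the hydrogen member shows a reaction energy of -33.1 kcal/mol, the vinyl member one of -33.6 kcal/mol; the two differ by 0.5 kcal/mol: too close to call. The difference, the vinyl member's reaction energy less the hydrogen member's, is what a formal exchange would cost or give: the vinyl member's reaction forwards together with the hydrogen member's backwards. As the level changes, the hydrogen member's reaction energy shifts by +3.7 kcal/mol, the vinyl member's by +4.5 kcal/mol; the difference between the two changes by 0.8 kcal/mol, from -1.3 kcal/mol to -0.5 kcal/mol. In this class, where 865 pairs of 961 reactions are counted, the median shift of a reaction energy is 4.4 kcal/mol in size, the median change of a difference 0.5 kcal/mol; eight in ten differences change by 0.9 kcal/mol or less; 624 pairs can be ranked at B3LYP-D3(BJ)/def2-SVP, and at B3LYP-D3(BJ)/def2-TZVP the ranking is unchanged in 541, reversed in none and lost, as too close, in 83; this pair was itself counted. If the pair is a new one of this class, take the difference as it stands at B3LYP-D3(BJ)/def2-SVP and use that value at B3LYP-D3(BJ)/def2-TZVP: eight pairs out of ten stay within 0.9 kcal/mol; in 541 of the 624 ranked pairs the lower member stays the same; single reaction energies are shifted at least twice as much, 4.4 kcal/mol against 0.5 kcal/mol in the median; the counts compare one setting with the other and give no verdict on either level. Carried over unchanged, this pair's difference would be off by 0.8 kcal/mol, within the 0.9 kcal/mol allowed; at B3LYP-D3(BJ)/def2-SVP the lower reaction energy belongs to the vinyl member; at B3LYP-D3(BJ)/def2-TZVP the call is too close.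

How often such an estimate holds was counted on some computed cases of the class; for further cases it may hold less often.

For steps of this kind the more reliable ωB97M-V/def2-TZVP puts the reaction energy about 12 kcal/mol lower than B3LYP-D3(BJ)/def2-TZVP does.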